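Notes to self on this one step: `C/[N:5]=[N:9]\[CH:7](O)[C:4](C)(C)[CH3:3]>>C[C:4](C)=[CH2:3].C[NH:5]/[N:9]=[CH:7]\O`.

The forecaster thought of this step as a retro-ene fragmentation. Reading the drawing: H3 sits on the methyl carbon C3, and C3 is bonded to the quaternary carbon C4, which also carries two other methyl groups. C4 is bonded to C7, C7 carries the hydroxy group, and C7 is bonded to N9 of the azo unit, whose other nitrogen N5 carries a methyl group of its own. Six atoms make up the ring of the transition state: H3, C3, C4, C7, N9 and N5. N5-H3 forms, and C3-H3 and C4-C7 break. C4-C3 rises to a double bond, C7-N9 rises to a double bond, and N9-N5 drops to a single bond.

The forecaster reasoned that the azo unit would take up the hydrogen better than a carbon-carbon double bond could. The forecaster argued that the new nitrogen-nitrogen single bond and carbon-nitrogen double bond would be a good exchange for the azo bond. The forecaster expected the hydroxy group on C7 to donate into the new carbon-nitrogen double bond and to stabilize the positive character building at C7. The two methyl groups on C4 should stabilize the incipient alkene. The forecaster concluded that the barrier should sit clearly below that of an all-carbon retro-ene. For the geometry the forecaster pictured C4-C7 stretched and H3 sitting between C3 and N5. The forecaster judged bond breaking and bond making to be roughly balanced, and it judged the reaction to be near thermoneutral; it concluded that the transition state should be central.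

Now the calculation, bond by bond, starting with the hydrogen in transit. The carbon side of that transfer has C3-H3 at 1.10 Å at the reactant end of the path and C3-H3 at 1.26 Å at the transition state. The nitrogen side has N5-H3 at 1.02 Å at the product end of the path and N5-H3 at 1.45 Å at the transition state. The forecast of 1.35 Å for N5-H3 came out 0.10 Å too short, which counts as a hit.

Next, the carbon-carbon bond that breaks. The optimised structures have C4-C7 at 1.55 Å at the reactant end of the path and C4-C7 at 2.45 Å at the transition state. The forecast of 2.15 Å for C4-C7 came out 0.30 Å too short.

A note on terms for what comes now: charges are IAO charges and bond orders are Wiberg bond orders in the IAO basis, at B3LYP-D3(BJ)/def2-SVP. The hydrogen transfer stands at N5-H3 with a bond order of 0.32 at the transition state and C3-H3 with a bond order of 0.58. The carbon-carbon bond that breaks has C4-C7 with a bond order of 0.25. The bond order of C4-C7 at the transition state, 0.25, is smaller than that of C3-H3, 0.58. The three other bonds of the ring have C4-C3 with a bond order of 1.32 at the transition state, C7-N9 with a bond order of 1.54 and N9-N5 with a bond order of 1.35.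

How far has each bond come? N5-H3 has covered 36% of the way to its product bond order, and C3-H3 has covered 40% of the way to its product bond order. C3-H3 and N5-H3 are about equally far along at the transition state. C4-C7 has covered 74% of the way to its product bond order at the transition state. At the transition state, C4-C7 is further along than N5-H3, and at the transition state, C4-C7 is further along than C3-H3. With C4-C7 this far ahead, bond breaking leads bond making, where the forecaster had expected the two to be roughly balanced. Along the path C4-C7 changes before N5-H3, and along the path C4-C7 changes before C3-H3. On average the three forming and breaking bonds stand at 50% of their change in bond order at the transition state. The blind forecast that the transition state would be central holds: the saddle point is central. The path has a single stage.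

What moves in the mode that crosses the top of the path? This saddle point has a single imaginary frequency of 820i cm-1. N5-H3 makes up 56% of the stretching of the three forming and breaking bonds in the imaginary mode, and C3-H3 makes up 40% of the stretching of the three forming and breaking bonds in the imaginary mode. C4-C7 makes up 3% of the stretching of the three forming and breaking bonds in the imaginary mode.

Charges on the atoms of the hydrogen transfer come next. For the nitrogen that receives the hydrogen, the calculation places a charge of -0.08 e on N5 at the reactant end of the path and a charge of -0.24 e on N5 at the transition state. For the hydrogen itself, it places a charge of 0.14 e on H3 at the reactant end of the path and a charge of 0.19 e on H3 at the transition state. The carbon that gives up the hydrogen has a charge of -0.39 e on C3 at the reactant end of the path and a charge of -0.39 e on C3 at the transition state.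

That leaves the height of the climb. Barriers are counted from the minimum at the reactant end of the path; unless something else is named they are given in electronic energy, in the gas phase, at ωB97M-V/def2-TZVP//B3LYP-D3(BJ)/def2-SVP. Keeping the structures of the saddle point and of the minima on both sides as B3LYP-D3(BJ)/def2-SVP gave them, the barrier in electronic energy above the minimum at the reactant end of the path in the gas phase is 49.0 kcal/mol at B3LYP-D3(BJ)/def2-SVP, 59.3 kcal/mol at M06-2X/def2-TZVP and 61.2 kcal/mol at ωB97M-V/def2-TZVP. The blind forecast of 36.0 kcal/mol for the barrier in electronic energy above the minimum at the reactant end of the path at ωB97M-V/def2-TZVP//B3LYP-D3(BJ)/def2-SVP in the gas phase came out 25.2 kcal/mol too low.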